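Take the structures as drawn, and take nothing else on trust. In `CC(=O)[c:5]1nc[cH:9][n:6][n:7]1` the six-membered ring carries an acetyl group on C5, and C5 is bonded to N7 and to the ring's unlabelled nitrogen. C9 bears a hydrogen and is bonded to N6, and N6 is bonded to N7. In `[CH:2]#[C:8]Cc1ccccn1` the alkyne end C2 bears a hydrogen, while C8 carries a methylene group linked to a pyridine ring at the carbon next to its nitrogen.

The step as drawn is `CC(=O)[c:5]1nc[cH:9][n:6][n:7]1.c1ccc(C[C:8]#[CH:2])nc1>>CC(=O)[c:5]1nc[cH:9][cH:2][c:8]1Cc1ccccn1.[N:6]#[N:7]`. C5-C8 and C9-C2 form; C5-N7 and N6-C9 break. N7 and N6 leave as `N#N`, and the new ring of `CC(=O)[c:5]1nc[cH:9][cH:2][c:8]1Cc1ccccn1` holds C5, C8, C2 and C9, with the acetyl group still on C5.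

The step drawn here, read from left to right, is a Diels-Alder reaction of a triazine or pyridazine with an alkyne in which dinitrogen leaves in the same kinetic step. From the saddle point the path followed at this level leads down to the aromatic ring and dinitrogen; at the bicyclic adduct's geometry, far below the saddle point, it crosses a nearly flat shelf, falling only a little, without stopping at a minimum: on this path cycloaddition and loss of dinitrogen are one step.

The saddle point and the minima on both sides were optimised at B3LYP-D3(BJ)/def2-SVP, and every other level here is a single point on those geometries. What has to be known now? How high does this saddle point stand, and what number does each level assign to it? Unless something else is named, an energy here is an electronic energy at B3LYP-D3(BJ)/def2-SVP in the gas phase and a barrier is counted from the separated molecules.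

The calculation finds a 17.3 kcal/mol barrier above the separated molecules, in electronic energy at B3LYP-D3(BJ)/def2-SVP in the gas phase. For the whole step, the same level has a reaction energy that comes to -105.3 kcal/mol between the separate, relaxed molecules of the two sides, in electronic energy at B3LYP-D3(BJ)/def2-SVP in the gas phase.

What part of that barrier belongs to the dispersion term? At B3LYP-D3(BJ)/def2-SVP, in electronic energy, the D3(BJ) dispersion term lowers the barrier, counted from the separated molecules, by 11.8 kcal/mol. With that term removed, the same basis set carries a 29.1 kcal/mol barrier above the separated molecules, in electronic energy at B3LYP/def2-SVP//B3LYP-D3(BJ)/def2-SVP in the gas phase. The whole step then stands at a reaction energy that comes to -100.0 kcal/mol between the separate, relaxed molecules of the two sides, in electronic energy at B3LYP/def2-SVP//B3LYP-D3(BJ)/def2-SVP in the gas phase.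

What happens when functional and basis set are both exchanged? One such level assigns the saddle point a 19.8 kcal/mol barrier above the separated molecules, in electronic energy at M06-2X/6-31G(d)//B3LYP-D3(BJ)/def2-SVP in the gas phase. For the whole step it has a reaction energy that comes to -105.7 kcal/mol between the separate, relaxed molecules of the two sides, in electronic energy at M06-2X/6-31G(d)//B3LYP-D3(BJ)/def2-SVP in the gas phase. Set against the geometry's own level, the result is plain: in electronic energy in the gas phase, the change from B3LYP-D3(BJ)/def2-SVP to M06-2X/6-31G(d)//B3LYP-D3(BJ)/def2-SVP raises the barrier, counted from the separated molecules, by 2.5 kcal/mol.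

There remains a level with its own functional and basis set. What does it assign to the same structures? The saddle point receives a 23.2 kcal/mol barrier above the separated molecules, in electronic energy at ωB97M-V/def2-TZVP//B3LYP-D3(BJ)/def2-SVP in the gas phase. The whole step receives a reaction energy that comes to -105.1 kcal/mol between the separate, relaxed molecules of the two sides, in electronic energy at ωB97M-V/def2-TZVP//B3LYP-D3(BJ)/def2-SVP in the gas phase. Against the geometry's own level, in electronic energy in the gas phase, the change from B3LYP-D3(BJ)/def2-SVP to ωB97M-V/def2-TZVP//B3LYP-D3(BJ)/def2-SVP raises the barrier, counted from the separated molecules, by 5.9 kcal/mol.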